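Student: What could someone with only the structures say about this step, and how close would that come to the calculation?

Tutor: Let us begin with what the forecaster could see, and what not. It could see the structures and the bonds that change, and it knew the method and the medium. It could see no number from the calculation. So take the drawing as it had it: `FC(F)[CH2:8][OH:1].Fc1ccc(C[CH:6]=[O:4])cc1>>FC(F)[CH:8]=[O:1].Fc1ccc(C[CH2:6][OH:4])cc1`. The step drawn here, read from left to right, is an uncatalysed transfer of two hydrogens from an alcohol to a carbonyl group. Partner A is `[OH:1][CH2:8]C(F)F`, which bears O1, H1, H8 and C8, and partner B is `[O:4]=[CH:6]Cc1ccc(F)cc1`, which bears O4 and C6.

Now read the drawing atom by atom. In partner A, C8 carries O1, H8 and a difluoromethyl group, and O1 carries H1. In partner B, C6 is double-bonded to O4 and joined to a methylene group, and that group leads to a benzene ring bearing fluorine. H8 leaves C8 for C6, and H1 leaves O1 for O4. So H8-C6 and H1-O4 form, and H8-C8 and O1-H1 break. In the drawing, C8-O1 rises to a double bond and C6-O4 drops to a single bond.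

From here the forecaster had to reason. The forecaster reasoned that a transfer with no metal or acid at the carbonyl group should be costly. It reasoned that the two fluorines would make H8-C8 less willing to release a hydride. The forecaster expected the fluorines to destabilise the product too, and it judged the step to be uphill overall. The forecaster guessed a figure for the barrier from these costs. The forecaster concluded that the transition state should be late because the step was uphill. The forecaster expected H8-C6 to be fairly short at that point, and it expected O1-H1 to be noticeably stretched.

Now to the calculation: here the level is ωB97M-V/def2-TZVP//B3LYP-D3(BJ)/def2-SVP in the gas phase, energies are told in enthalpy and a barrier is measured from the separated molecules, save where something else is named. The path runs in one stage. How do the two sides compare? Between them the calculation places a reaction energy of 6.6 kcal/mol at ωB97M-V/def2-TZVP//B3LYP-D3(BJ)/def2-SVP in the gas phase, in enthalpy, between the separate, relaxed molecules of the two sides. And the climb itself? A first figure for it is a barrier of 20.9 kcal/mol at B3LYP-D3(BJ)/def2-SVP in the gas phase, in electronic energy, above the separated molecules. Next comes a barrier of 27.6 kcal/mol at ωB97M-V/def2-TZVP//B3LYP-D3(BJ)/def2-SVP in the gas phase, in enthalpy, above the separated molecules. The blind forecast of 47.0 kcal/mol for the barrier in enthalpy above the separated molecules at ωB97M-V/def2-TZVP//B3LYP-D3(BJ)/def2-SVP in the gas phase proved 19.4 kcal/mol too high.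

What goes into that climb? Each molecule must bend into shape, and the electronic distortion energy of partner A at B3LYP-D3(BJ)/def2-SVP in the gas phase, 58.0 kcal/mol, is larger than that of partner B, 16.5 kcal/mol. Set against these stands an electronic interaction energy of -53.7 kcal/mol between the two distorted partners at the transition state at B3LYP-D3(BJ)/def2-SVP in the gas phase. Which frontier orbitals face each other across the smaller gap? Here the gap from the HOMO of partner B to the LUMO of partner A at B3LYP-D3(BJ)/def2-SVP, 8.2 eV, is larger than the gap from the HOMO of partner A to the LUMO of partner B at B3LYP-D3(BJ)/def2-SVP, 6.8 eV.

Let us walk to the saddle point, one bond at a time. Take the carbon that receives H8: the computed path has H8-C6 measuring 1.11 Å at the product end of the path, and the saddle point has H8-C6 measuring 1.36 Å at the transition state. The forecast of 1.40 Å for H8-C6 proved 0.04 Å too long, which counts as a hit.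

The hydroxyl side comes next: the path opens with O1-H1 measuring 0.97 Å at the reactant end of the path, and the saddle point has O1-H1 measuring 1.26 Å at the transition state. The forecast of 1.15 Å for O1-H1 proved 0.11 Å too short.

For the remaining two bonds, the optimised structure has H8-C8 measuring 1.34 Å and H1-O4 measuring 1.13 Å.

Lengths alone leave open how far each bond has come, so we need one more convention: by bond order is meant the Wiberg bond order in the IAO basis, by charge the IAO charge, at B3LYP-D3(BJ)/def2-SVP. Between its two carbons, H8 shows a bond order of 0.45 for H8-C6 at the transition state and a bond order of 0.47 for H8-C8. H8-C8 and H8-C6 are about equally far along at the transition state. Between its two oxygens, H1 shows a bond order of 0.37 for O1-H1 at the transition state and a bond order of 0.50 for H1-O4. At the transition state, H1-O4 and O1-H1 are about equally far along. The two carbon-oxygen bonds stand at a bond order of 1.35 for C8-O1 at the transition state and a bond order of 1.29 for C6-O4.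

The charges come next. C8 carries -0.05 e on C8 at the reactant end of the path, then 0.10 e on C8 at the transition state. C6 carries 0.29 e on C6 at the reactant end of the path, then 0.16 e on C6 at the transition state. Over whole molecules, partner A has given up 0.15 e of charge at the transition state, and partner B has taken up 0.15 e of charge at the transition state.

Last comes the position of the saddle point on the path. Along the path H1-O4 and H8-C6 change together. For the hydrogen moving between carbons, H8-C6 has covered 48% of the way to its product bond order at the transition state, and H8-C8 has covered 50% of the way to its product bond order. For the hydrogen moving between oxygens, H1-O4 has covered 57% of the way to its product bond order, and O1-H1 has covered 56% of the way to its product bond order. On average the four forming and breaking bonds stand at 53% of their change in bond order. The blind forecast that the transition state would be late does not hold: the transition state is central.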